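On seeing the two drawn structures, the forecaster thought of the cost of bending them. The step in question is `COC[N:4]=[N+:8]=[N-:7].c1cc([C:9]#[CH:1])co1>>COC[n:4]1[n:8][n:7][c:9](-c2ccoc2)[cH:1]1`. As drawn, from left to right, this step is a 1,3-dipolar cycloaddition of an azide to an alkyne. Partner A is `COC[N:4]=[N+:8]=[N-:7]`, which bears N4, N7 and N8, and partner B is `[CH:1]#[C:9]c1ccoc1`, which bears C1 and C9.

What can be read off the drawing before anything else? Two bonds must form, N4-C1 and N7-C9, and they close a ring of five atoms, three nitrogens and two carbons. N4 carries the methoxymethyl group, C9 carries the furan ring, and C1 carries a hydrogen.

What would the climb cost? The forecaster reasoned that the azide would have to bend and the alkyne would have to leave linearity before the new bonds could develop. It judged that neither the methoxymethyl group nor the furan ring would change the barrier dramatically. The forecaster inferred a figure for the barrier from these two thoughts.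

How would the two new bonds share the work? The forecaster mistook the terminal nitrogen N7 for the more nucleophilic end, which in an azide is the substituted nitrogen, so it judged that N7-C9 would be the more advanced bond. It expected N4-C1 to be the longer of the two.

And what would the transition state look like? The forecaster pictured long new bonds, an open ring and two partners already distorting. It concluded that the transition state would be central.

The calculation has to answer each of these questions in turn. Is there a genuine saddle point to talk about at all? The optimised structure has a single imaginary frequency of 409i cm-1. Any talk of energy needs a convention, and here the level is ωB97M-V/def2-TZVP//B3LYP-D3(BJ)/def2-SVP in the gas phase, the energies are given in electronic energy and a barrier is counted from the separated molecules, unless something else is named.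

What does the bending cost, and what pays for it? The 17.6 kcal/mol of electronic energy to distort partner A, the 8.8 kcal/mol of electronic energy to distort partner B and the electronic interaction energy of -13.1 kcal/mol between them add up to the barrier of 13.3 kcal/mol in electronic energy above the separated molecules at B3LYP-D3(BJ)/def2-SVP in the gas phase. That still leaves open the height that the forecast spoke to. For that question the calculation arrives at a barrier of 19.2 kcal/mol in electronic energy above the separated molecules at ωB97M-V/def2-TZVP//B3LYP-D3(BJ)/def2-SVP in the gas phase. The blind forecast of 22.0 kcal/mol for the barrier in electronic energy above the separated molecules at ωB97M-V/def2-TZVP//B3LYP-D3(BJ)/def2-SVP in the gas phase came out 2.8 kcal/mol too high.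

What lies on the far side of the summit? Past the saddle point comes a reaction energy of -74.7 kcal/mol in electronic energy between the separate, relaxed molecules of the two sides at ωB97M-V/def2-TZVP//B3LYP-D3(BJ)/def2-SVP in the gas phase. Which pairing of frontier orbitals has the narrower gap? The gap from the HOMO of partner A to the LUMO of partner B at B3LYP-D3(BJ)/def2-SVP, 6.8 eV, is larger than the gap from the HOMO of partner B to the LUMO of partner A at B3LYP-D3(BJ)/def2-SVP, 5.5 eV.

Now the lengths, and a length means something only beside a reference, so each new bond is best seen in its finished form as well. The product end of the path has N4-C1 measuring 1.36 Å at the product end of the path, and the optimised saddle point has N4-C1 measuring 2.16 Å at the transition state. The forecast of 2.25 Å for N4-C1 came out 0.09 Å too long, which counts as a hit.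

The other new bond gets the same treatment. Its finished form comes with N7-C9 measuring 1.37 Å at the product end of the path, and the saddle point has N7-C9 measuring 2.25 Å at the transition state. The forecast of 2.15 Å for N7-C9 came out 0.10 Å too short, which counts as a hit. Even so, the guess that N4-C1 would be the longer of the two does not hold: at the transition state it is the shorter.

Lengths alone cannot settle the last question, and a second measure needs a definition: the charges are IAO charges and the bond orders are of Wiberg's kind, in the IAO basis, at B3LYP-D3(BJ)/def2-SVP. Has net charge passed between the partners at the saddle point? The calculation assigns a net charge of 0.01 e on partner A at the transition state and a net charge of -0.01 e on partner B at the transition state. What about a single reacting atom, followed along the path? The reactant end has -0.32 e on N4 at the reactant end of the path, and the saddle point has -0.22 e on N4 at the transition state.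

What of bonds already present in the reactants? The saddle point has an N4-N8 bond order of 1.44 at the transition state, an N8-N7 bond order of 2.16 and a C1-C9 bond order of 2.47. And the new bonds? The same structure has an N4-C1 bond order of 0.29 and an N7-C9 bond order of 0.27.

Is one new bond ahead of the other? At the transition state, N4-C1 and N7-C9 are about equally far along. Which stretch does the imaginary mode carry? Of the stretching of the two forming bonds in the imaginary mode, N4-C1 makes up 43%. How do the two bonds move along the path? Along the path N4-C1 and N7-C9 change together, and along the path the bonds change in one stage.

One thing remains to be known: how much of the whole change has happened by the saddle point? N4-C1 stands at 23% of its change in bond order at the transition state, and N7-C9 stands at 21% of its change in bond order. The two forming bonds have made 22% of their change in bond order on average. The blind forecast that the transition state would be central does not hold: the transition state is early.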